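The bonds to break in `COC(=O)[C:3]1=[CH:1][CH:4]=[C:9](C)[CH2:2][S:10](=O)(=O)[CH2:7]1>>COC(=O)[C:3](/[CH:1]=[CH:4]\[C:9](C)=[CH2:2])=[CH2:7].O=[S:10]=O` are C2-S10 and C7-S10. The step drawn here, read from left to right, is a cheletropic loss of sulfur dioxide from a 2,7-dihydrothiepine 1,1-dioxide to a hexa-1,3,5-triene whose middle double bond is cis along the chain. Reactant first: a seven-membered ring of six carbons and one sulfur, going round S10, C2, C9, C4, C1, C3, C7. S10 carries two oxo oxygens and is flanked by the methylene carbons C2 and C7. The ring's two double bonds are C9-C4 and C1-C3, linked through the single bond C4-C1. Note what sits where: C9 carries a methyl group and is bonded to C2; C3 carries the methyl ester group and is bonded to C7; C1 and C4 carry one hydrogen each. S10 leaves with its two oxygens as sulfur dioxide. C2-C9 and C3-C7 each rise to a double bond, and these are the two ends of a new open chain, with C2 and C7 now terminal methylene carbons. C4-C1 rises to a double bond, while C9-C4 and C1-C3 each drop to a single bond. Both barriers are electronic energies in the gas phase, counted from the reactant at its lowest located minimum, on geometries from B3LYP-D3(BJ)/def2-SVP. At B3LYP-D3(BJ)/def2-SVP this step's barrier is 21.6 kcal/mol, at B3LYP-D3(BJ)/def2-TZVP 26.9 kcal/mol: a move by +5.3 kcal/mol. In its class the 137 steps computed alike have a median move of +4.9 kcal/mol; eight of ten of those steps lie between +4.3 kcal/mol and +5.3 kcal/mol: this step lies at the upper edge of that span. The B3LYP-D3(BJ)/def2-TZVP barrier of a next step computed alike is estimated from its B3LYP-D3(BJ)/def2-SVP barrier by adding the class's median, and 0.6 kcal/mol is the allowance: eight of ten or more of the counted steps lay inside. Before anything is added, this step's two barriers stand 5.3 kcal/mol apart; the sum with the median is 26.5 kcal/mol, 0.4 kcal/mol the distance left: within the allowance. The 137 steps counted include this step. B3LYP-D3(BJ)/def2-TZVP puts this step's barrier too low: on the same geometries ωB97M-V/def2-TZVP gives 38.0 kcal/mol.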